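In `[CH2:2]=[O+:7][O-:9]` a methylene carbon, C2, is double-bonded to the positively charged O7, which carries the negatively charged O9. In `C[Se][CH:4]=[O:1]` the carbonyl carbon C4 bears one hydrogen and a methylseleno group, and its doubly bonded oxygen is O1. The product `C[Se][C@H:4]1[O:1][CH2:2][O:7][O:9]1` is a five-membered ring with three oxygen atoms, the O7 and O9 pair still joined. Two new bonds are needed: C2-O1 forms and O9-C4 forms. C2-O7 drops to a single bond, and O1-C4 drops to a single bond as well.

The forecaster reasoned that a dipole of this kind adds to a carbonyl group over a barrier close to nothing. It thought that lone-pair donation from selenium into the carbonyl group would make the carbonyl carbon a poorer target and would stabilise the reactant. The barrier was therefore expected to sit somewhat above that near-vanishing reference while staying small. The forecaster argued that two pi bonds would be traded for two sigma bonds in an unstrained ring, so the step should release much energy. The release was expected to be trimmed by the conjugation with selenium that would be given up at the saturated carbon.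

A convention comes before any number: what follows is electronic energy at ωB97M-V/def2-TZVP on geometries from B3LYP-D3(BJ)/def2-SVP in the gas phase wherever nothing else is named, with each barrier counted from the separated molecules. For this saddle point the calculation finds a barrier in electronic energy above the separated molecules at ωB97M-V/def2-TZVP//B3LYP-D3(BJ)/def2-SVP in the gas phase that comes to -7.0 kcal/mol. The blind forecast of 4.0 kcal/mol for the barrier in electronic energy above the separated molecules at ωB97M-V/def2-TZVP//B3LYP-D3(BJ)/def2-SVP in the gas phase came out 11.0 kcal/mol too high. For the whole step the computed result is a reaction energy in electronic energy between the separate, relaxed molecules of the two sides at ωB97M-V/def2-TZVP//B3LYP-D3(BJ)/def2-SVP in the gas phase that comes to -50.1 kcal/mol. On the energy released, the blind forecast of -42.0 kcal/mol for the reaction energy in electronic energy between the separate, relaxed molecules of the two sides at ωB97M-V/def2-TZVP//B3LYP-D3(BJ)/def2-SVP in the gas phase came out 8.1 kcal/mol too high.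

The same saddle point can be quoted in other kinds of energy. With vibrations in their ground state counted in, going from electronic energy to electronic energy with zero-point energy at B3LYP-D3(BJ)/def2-SVP in the gas phase raises the barrier, counted from the separated molecules, by 1.8 kcal/mol. The enthalpy of activation is the difference in heat content between the transition state and the starting point, thermal terms included. The corresponding quantity is a barrier in enthalpy above the separated molecules at ωB97M-V/def2-TZVP//B3LYP-D3(BJ)/def2-SVP in the gas phase that comes to -5.9 kcal/mol. The next kind is the free energy: going from electronic energy to free energy (harmonic, 1 atm) at B3LYP-D3(BJ)/def2-SVP in the gas phase raises the barrier, counted from the separated molecules, by 13.9 kcal/mol. With the low modes treated after Grimme the result is a barrier in free energy (low modes after Grimme, 1 atm) above the separated molecules at ωB97M-V/def2-TZVP//B3LYP-D3(BJ)/def2-SVP in the gas phase that comes to 7.1 kcal/mol. Changing the standard state of the harmonic value leads to a barrier in free energy (harmonic, 1 M) above the separated molecules at ωB97M-V/def2-TZVP//B3LYP-D3(BJ)/def2-SVP in the gas phase that comes to 5.0 kcal/mol.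

The remaining choice is the starting point of the count. The two partners form a complex on the way to the saddle point, and from it the optimised structures yield a barrier in electronic energy above the complex of the two partners at ωB97M-V/def2-TZVP//B3LYP-D3(BJ)/def2-SVP in the gas phase that comes to 1.3 kcal/mol. In free energy this second zero leaves a barrier in free energy (harmonic, 1 M) above the complex of the two partners at ωB97M-V/def2-TZVP//B3LYP-D3(BJ)/def2-SVP in the gas phase that comes to 3.3 kcal/mol. As for the distance between the two zeros, counted from the complex of the two partners the barrier in electronic energy at B3LYP-D3(BJ)/def2-SVP in the gas phase is 8.2 kcal/mol higher than counted from the separated molecules. The depth of the complex is no sharp number here: in a double-zeta basis close partners borrow each other's basis functions, and that lowers both the complex and the transition state by a few kcal/mol against the separated molecules.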